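Notes to self on this one. What the forecaster could see: the two structures, the bonds that change, the level and the medium. What it could not see: any number from the calculation.

The step as drawn: `O=c1o[cH:6][cH:5][cH:1][c:4]1F.OC[C:3]#[CH:7]>>O=C1O[C@H:6]2[CH:5]=[CH:1][C@:4]1(F)[C:3](CO)=[CH:7]2`. The step drawn here, read from left to right, is a Diels-Alder reaction of a 2-pyrone with an alkyne. Partner A is `O=c1o[cH:6][cH:5][cH:1][c:4]1F`, which bears C1, C4, C5 and C6, and partner B is `[CH:7]#[C:3]CO`, which bears C3 and C7.

Reading the drawing comes next. In partner A the ring runs from the carbonyl carbon through the ring oxygen to C6, then on through C5, C1 and C4, and back to the carbonyl carbon. C4 bears the fluorine, and C6 is the carbon bound to the ring oxygen. In partner B, C3 bears the hydroxymethyl group and C7 bears a hydrogen. Two bonds form, C4-C3 and C6-C7, so the alkyne carbons tie C4 and C6 together across the ring. In the product the carbonyl carbon and the ring oxygen make a bridge between C4 and C6, C1 and C5 are joined by a double bond, and C3 and C7 are joined by a double bond as well.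

From these structures the forecaster reasoned along two lines, one for the barrier and one for the geometry. It reasoned that the ring of partner A would give up some stabilisation on reacting, so that partner A should be a reluctant diene. It argued that the triple bond of partner B would be stiff and therefore a poor partner. The forecaster inferred a figure for the barrier from those two points. For the geometry, the forecaster reasoned that the lone pair of the ring oxygen would push density onto C6. It mistakenly thought that this would make C6 the more nucleophilic end of the diene; donation from that oxygen in fact favours the far end, C4. It reasoned that the carbonyl and the fluorine would drain density at C4. It judged that C7 would be the easier alkyne carbon to approach. From all this it expected C6-C7 to be shorter than C4-C3 at the transition state, and it guessed a length for each. It also expected the transition state to sit near the middle of the path.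

Now the saddle point itself. The optimised structure has C4-C3 at 2.36 Å at the transition state. The forecast of 2.32 Å for C4-C3 was 0.04 Å too short, which counts as a hit. The other forming bond appears as C6-C7 at 2.11 Å. The forecast of 2.14 Å for C6-C7 was 0.03 Å too long, which counts as a hit. For scale, the calculation also has C4-C3 at 1.53 Å at the product end of the path and C6-C7 at 1.52 Å.

How far have the bonds come by bond order? The charges are IAO charges and the bond orders are of Wiberg's kind, in the IAO basis, at B3LYP-D3(BJ)/def2-SVP. The two new contacts stand at C4-C3 with a bond order of 0.25 at the transition state and C6-C7 with a bond order of 0.39. Inside the ring of partner A the changing bonds are C1-C5 with a bond order of 1.44, C4-C1 with a bond order of 1.38 and C5-C6 with a bond order of 1.36. The alkyne carbons of partner B have C3-C7 with a bond order of 2.44. C4-C3 has covered 26% of the way to its product bond order, and C6-C7 has covered 39% of the way to its product bond order. The two forming bonds have made 33% of their change in bond order on average. The blind forecast that the transition state would be central does not hold: this is an early transition state. The path runs in one stage.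

Now the energies, which the drawing alone cannot supply. The level is PBE0-D3(BJ)/def2-SVP//B3LYP-D3(BJ)/def2-SVP in the gas phase and the energies are given in enthalpy, unless something else is named; a barrier is counted from the separated molecules. The whole step comes to a reaction energy of -48.1 kcal/mol in enthalpy between the separate, relaxed molecules of the two sides at PBE0-D3(BJ)/def2-SVP//B3LYP-D3(BJ)/def2-SVP in the gas phase.

Pulling the two partners into their saddle-point shapes has a price. The electronic distortion energy of partner B at B3LYP-D3(BJ)/def2-SVP in the gas phase, 12.2 kcal/mol, is smaller than that of partner A, 19.4 kcal/mol. The 19.4 kcal/mol of electronic energy to distort partner A, the 12.2 kcal/mol of electronic energy to distort partner B and the electronic interaction energy of -16.7 kcal/mol between them add up to the barrier of 14.9 kcal/mol in electronic energy above the separated molecules at B3LYP-D3(BJ)/def2-SVP in the gas phase.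

Going from the gas phase to a conductor-like polarizable continuum model of acetonitrile at B3LYP-D3(BJ)/def2-SVP, in electronic energy, raises the barrier, counted from the separated molecules, by 1.3 kcal/mol. Going from the gas phase to the SMD (solvation model based on density) continuum model of toluene at B3LYP-D3(BJ)/def2-SVP, in electronic energy, moves the barrier, counted from the separated molecules, by 0.5 kcal/mol, which counts as about the same.

Last comes the height of the barrier across the levels. With the saddle point and the minima on both sides kept as optimised at B3LYP-D3(BJ)/def2-SVP, the barrier in enthalpy above the separated molecules in the gas phase comes to 15.2 kcal/mol at B3LYP-D3(BJ)/def2-SVP, 14.2 kcal/mol at B3LYP-D3(BJ)/6-31G(d), 18.3 kcal/mol at M06-2X/6-311+G(d,p), 15.9 kcal/mol at PBE0-D3(BJ)/def2-TZVP and 12.6 kcal/mol at PBE0-D3(BJ)/def2-SVP. The blind forecast of 27.5 kcal/mol for the barrier in enthalpy above the separated molecules at PBE0-D3(BJ)/def2-SVP//B3LYP-D3(BJ)/def2-SVP in the gas phase was 14.9 kcal/mol too high. For steps of this kind the more reliable ωB97M-V/def2-TZVP puts the reaction energy about 9 kcal/mol higher than PBE0-D3(BJ)/def2-SVP does, which would make it about -39 kcal/mol in enthalpy for this step.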